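Question: how high is the barrier of the step `CS[c:4]1o[cH:7][cH:5][cH:1]1.Clc1ccccc1[CH:2]=[O:6]>>CS[C@@:4]12O[C@@H:7]([CH:5]=[CH:1]1)[C@@H:2](c1ccccc1Cl)[O:6]2`, and how far does the number differ from level to level?

Two bonds have to form, C7-C2 and C4-O6, and C2-O6 drops to a single bond. In the five-membered ring, C7-C5 and C1-C4 drop to single bonds, while C5-C1 rises to a double bond. C4 carries the methylthio group and C2 carries the chlorophenyl ring. The ring oxygen stays on C4 and C7, and it bridges the six-membered ring of the product, which runs through C4, O6, C2, C7, C5 and C1.

The step drawn here, read from left to right, is a hetero-Diels-Alder reaction of a diene with a heterodienophile.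

The saddle point and the minima on both sides were optimised at B3LYP-D3(BJ)/def2-SVP. At that saddle point the reacting atoms form a ring of six atoms, endo in shape. Every other level named below is a single point on those geometries.

How high is the barrier, and what is the reaction energy? Here the level is B3LYP-D3(BJ)/def2-SVP in the gas phase, energies are told in electronic energy and a barrier is measured from the separated molecules, save where something else is named. The calculation gives a 16.7 kcal/mol barrier above the separated molecules, in electronic energy at B3LYP-D3(BJ)/def2-SVP in the gas phase. Beside it stands a reaction energy that comes to 5.5 kcal/mol between the separate, relaxed molecules of the two sides, in electronic energy at B3LYP-D3(BJ)/def2-SVP in the gas phase.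

What does PBE0-D3(BJ)/def2-SVP give on the same structures? That single point yields a 12.6 kcal/mol barrier above the separated molecules, in electronic energy at PBE0-D3(BJ)/def2-SVP//B3LYP-D3(BJ)/def2-SVP in the gas phase. For the two sides it has a reaction energy that comes to -2.3 kcal/mol between the separate, relaxed molecules of the two sides, in electronic energy at PBE0-D3(BJ)/def2-SVP//B3LYP-D3(BJ)/def2-SVP in the gas phase. In electronic energy in the gas phase, the change from B3LYP-D3(BJ)/def2-SVP to PBE0-D3(BJ)/def2-SVP//B3LYP-D3(BJ)/def2-SVP lowers the barrier, counted from the separated molecules, by 4.1 kcal/mol.

Which numbers belong to PBE0-D3(BJ)/def2-TZVP, where the functional stays and the basis set changes? Here the step has a 16.0 kcal/mol barrier above the separated molecules, in electronic energy at PBE0-D3(BJ)/def2-TZVP//B3LYP-D3(BJ)/def2-SVP in the gas phase. Its two sides are separated by a reaction energy that comes to 1.3 kcal/mol between the separate, relaxed molecules of the two sides, in electronic energy at PBE0-D3(BJ)/def2-TZVP//B3LYP-D3(BJ)/def2-SVP in the gas phase. In electronic energy in the gas phase, the change from B3LYP-D3(BJ)/def2-SVP to PBE0-D3(BJ)/def2-TZVP//B3LYP-D3(BJ)/def2-SVP moves the barrier, counted from the separated molecules, by 0.7 kcal/mol: the two values count as about the same.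

What of ωB97X-D/def2-SVP, on the basis set of the first two levels? This single point shows an 18.0 kcal/mol barrier above the separated molecules, in electronic energy at ωB97X-D/def2-SVP//B3LYP-D3(BJ)/def2-SVP in the gas phase. With it comes a reaction energy that comes to 1.2 kcal/mol between the separate, relaxed molecules of the two sides, in electronic energy at ωB97X-D/def2-SVP//B3LYP-D3(BJ)/def2-SVP in the gas phase. In electronic energy in the gas phase, the change from B3LYP-D3(BJ)/def2-SVP to ωB97X-D/def2-SVP//B3LYP-D3(BJ)/def2-SVP raises the barrier, counted from the separated molecules, by 1.3 kcal/mol.

And M06-2X/6-31G(d), the last level, with a basis set of its own? On those geometries the step has a 16.8 kcal/mol barrier above the separated molecules, in electronic energy at M06-2X/6-31G(d)//B3LYP-D3(BJ)/def2-SVP in the gas phase. Next to it stands a reaction energy that comes to -1.8 kcal/mol between the separate, relaxed molecules of the two sides, in electronic energy at M06-2X/6-31G(d)//B3LYP-D3(BJ)/def2-SVP in the gas phase. In electronic energy in the gas phase, the change from B3LYP-D3(BJ)/def2-SVP to M06-2X/6-31G(d)//B3LYP-D3(BJ)/def2-SVP moves the barrier, counted from the separated molecules, by 0.1 kcal/mol: the two values count as about the same.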